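`CO/[CH:6]=[CH:5]/[O:1][CH2:7]/[CH:9]=[CH:3]/C>>CO[C@@H:6]([C@@H:3](C)[CH:9]=[CH2:7])[CH:5]=[O:1]`

`CC(C)/[CH:6]=[CH:5]/[O:1][CH2:7]/[CH:9]=[CH:3]/C>>CC(C)[C@@H:6]([C@@H:3](C)[CH:9]=[CH2:7])[CH:5]=[O:1]`

Read from left to right, both reactions drawn here are of one class: each is a Claisen-type [3,3]-sigmatropic rearrangement of an allyl vinyl or allyl aryl ether, sulfide or amine.

One group is swapped between the two starting materials: the methoxy member carries a methoxy group on C6, and the isopropyl member carries an isopropyl group there. The rest of the drawing is the same in both. Each molecule is an ether built on O1. On one side of that oxygen, a vinyl arm runs from C5 to C6, joined by a double bond. On the other side, an allyl arm runs from C7 through C9 to C3, with a double bond between C9 and C3 and a methyl group on C3. In both reactions C6-C3 forms and O1-C7 breaks. C5-O1 rises to a double bond, C7-C9 rises to a double bond, C6-C5 drops to a single bond and C9-C3 drops to a single bond. The changed group sits directly on a reacting atom: C6 is the carbon that takes the new bond. The products are aldehydes, with C5 as the aldehyde carbon and O1 as its oxygen. C6 holds the methoxy or isopropyl group and is bonded to C3, which carries the methyl group and a vinyl end made of C9 and C7. C6 and C3 are stereocentres as drawn.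

No lower barrier is named where the two lie within 1.0 kcal/mol; no structure is optimised anew in the solvent model: the geometries are the gas-phase ones; both members' barriers are counted from the reactant at its lowest located minimum; the kind of energy and the level stay the same throughout: electronic energy, at B3LYP-D3(BJ)/def2-SVP. Each member's transition state is a boat; the chair paths are not compared here.

In the gas phase the barrier is 25.2 kcal/mol for the methoxy member and 31.8 kcal/mol for the isopropyl member: the two lie 6.6 kcal/mol apart, and the methoxy member has the lower barrier.

The barriers in a conductor-like polarizable continuum model of acetonitrile are 23.4 kcal/mol for the methoxy member and 29.6 kcal/mol for the isopropyl member: the methoxy member has the lower barrier, by 6.2 kcal/mol.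

From the gas phase to the conductor-like model of acetonitrile the methoxy member's barrier moves by -1.8 kcal/mol and the isopropyl member's by -2.2 kcal/mol; with its sign, as the isopropyl member's barrier less the methoxy member's, the gap reads +6.6 kcal/mol and then +6.2 kcal/mol: a move of 0.4 kcal/mol.

Over 1,479 counted pairs, made of 1,517 reactions of this class, the median size of a barrier's move is 1.3 kcal/mol, that of a gap's move 0.4 kcal/mol; 1.0 kcal/mol or less is the move of eight gaps in ten; 855 of the pairs have a gap that is called in the gas phase: in the conductor-like model of acetonitrile the order is kept in 730 of these, turned round in 1 and too close to call in 124; the count takes in this pair too.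

Where a further pair of the class comes in, take the gap in the gas phase as the estimate of the gap in the conductor-like model of acetonitrile, usually to within 1.0 kcal/mol; a single barrier is another matter: its median move, 1.3 kcal/mol, is at least twice the gap's, 0.4 kcal/mol; these numbers are on the change of medium alone, not on how true the continuum model is.

The gap of this pair moves by 0.4 kcal/mol, which lies within the 1.0 kcal/mol that covers eight cases of ten; the methoxy member has the lower barrier in the gas phase and in the conductor-like model of acetonitrile alike: the order holds.

How often such an estimate holds was counted on some computed cases of the class; for further cases it may hold less often.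

Outside that comparison, on the same geometries, the more reliable ωB97M-V/def2-TZVP gives gas-phase barriers of 33.2 kcal/mol for the methoxy member and 38.4 kcal/mol for the isopropyl member.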